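The bonds to be made and broken can be read from the drawn step `CC(C)/[CH:4]=[N+:5]1\CCC(=O)[N-:7]1.C[N:6]=[CH2:9]>>CC(C)[C@@H:4]1[N:5]2CCC(=O)[N:7]2[CH2:9][N:6]1C`. C4-N6 and N7-C9 form, and they close a new ring through C4, N5, N7, C9 and N6. C4-N5 drops to a single bond, and N6-C9 drops to a single bond as well.

The step drawn here, read from left to right, is a 1,3-dipolar cycloaddition of an azomethine imine to an imine.

Partner A is `CC(C)/[CH:4]=[N+:5]1\CCC(=O)[N-:7]1`, which bears C4, N5 and N7, and partner B is `[CH2:9]=[N:6]C`, which bears N6 and C9. In partner A, C4 carries an isopropyl group and one hydrogen, and it is double-bonded to N5, the atom with the formal positive charge. N7 is bonded to N5, bears the formal negative charge and is also bonded to the carbonyl carbon. The ring of partner A has five atoms. In partner B, N6 carries a methyl group, and C9 is a methylene end.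

This leaves several questions open. How long are the new bonds at the transition state, and how far has each come? Does the path run through one stage or several? Do the frontier orbitals single out one partner as the giver of electrons? What does it cost to bend each partner into shape, and how high is the barrier?

The bond orders are of Wiberg's kind, in the IAO basis and the charges are IAO charges, at B3LYP-D3(BJ)/def2-SVP. The optimised saddle point has C4-N6 at 1.98 Å and N7-C9 at 2.16 Å at the transition state. These two contacts carry a C4-N6 bond order of 0.43 and an N7-C9 bond order of 0.33, and on average the two forming bonds stand at 38% of their change in bond order. The two bonds drawn double in the partners stand at a C4-N5 bond order of 1.34 and an N6-C9 bond order of 1.56. In the calculation, the transition state is early, and the path has a single stage. The transition state has the endo shape, with the methyl group on N6 pointing to the side of N5.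

The setting, unless another is named: electronic energy, ωB97M-V/def2-TZVP//B3LYP-D3(BJ)/def2-SVP, the gas phase, with a barrier measured from the complex of the two partners. Turning to the frontier orbitals of the two partners, the gap from the HOMO of partner A to the LUMO of partner B at B3LYP-D3(BJ)/def2-SVP, 5.5 eV, and the gap from the HOMO of partner B to the LUMO of partner A at B3LYP-D3(BJ)/def2-SVP, 5.5 eV, are about the same.

Next comes the price of bending the partners. Here the electronic distortion energy of partner A at B3LYP-D3(BJ)/def2-SVP in the gas phase, 15.0 kcal/mol, is larger than that of partner B, 5.1 kcal/mol. Set against this cost is an electronic interaction energy of -19.6 kcal/mol between the two distorted partners at the transition state at B3LYP-D3(BJ)/def2-SVP in the gas phase.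

How high, then, is the step? The calculation finds a barrier of 11.7 kcal/mol in electronic energy above the complex of the two partners at ωB97M-V/def2-TZVP//B3LYP-D3(BJ)/def2-SVP in the gas phase.

And where does the step end? The path closes with a reaction energy that comes to -27.2 kcal/mol in electronic energy between the minima at the two ends of the path at ωB97M-V/def2-TZVP//B3LYP-D3(BJ)/def2-SVP in the gas phase.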